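How high is the barrier of this step, and how much does that number change from one level of theory to another?

Let us start from the drawing: `C[S@@:6](=[O:1])[C@@:9]1(C#N)CCCC[CH2:3]1>>C[S:6][OH:1].N#C[C:9]1=[CH:3]CCCC1`. On the left, C9 is a ring carbon that bears two groups, a cyano group and a sulfur, S6. That sulfur carries a methyl group and the oxygen O1. The ring as drawn has six members. Right next to C9 in the ring stands C3, and one of the hydrogens on C3 is named H3.

Now look at the right of the arrow. The sulfur has left the ring and keeps its methyl group and O1, and O1 now holds the former H3. The ring keeps the cyano group on C9, and C3 and C9 are joined by a double bond. Read bond by bond, H3-O1 forms, H3-C3 breaks and C9-S6 breaks, while C3-C9 rises to a double bond and S6-O1 drops to a single bond. The step drawn here, read from left to right, is a sulfoxide syn elimination.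

The saddle point and the minima on both sides were optimised at B3LYP-D3(BJ)/def2-SVP in the gas phase. Each other level, B3LYP-D3(BJ)/6-31G(d), B3LYP-D3(BJ)/def2-TZVP and ωB97M-V/def2-TZVP, is a single point on those geometries. That leaves two things open. How high does the saddle point stand above the reactant? And how far does that height change when the basis set is swapped, and when the functional is swapped as well?

In what comes now, energies are given in electronic energy at B3LYP-D3(BJ)/def2-SVP in the gas phase and a barrier is counted from the reactant at its lowest located minimum, unless something else is named. Take the shifts from the geometry's own level ahead of the barriers themselves. Begin with a swap of basis set, where in electronic energy in the gas phase, the change from B3LYP-D3(BJ)/def2-SVP to B3LYP-D3(BJ)/6-31G(d)//B3LYP-D3(BJ)/def2-SVP raises the barrier, counted from the reactant at its lowest located minimum, by 4.0 kcal/mol. With a second basis set in its place, in electronic energy in the gas phase, the change from B3LYP-D3(BJ)/def2-SVP to B3LYP-D3(BJ)/def2-TZVP//B3LYP-D3(BJ)/def2-SVP raises the barrier, counted from the reactant at its lowest located minimum, by 7.2 kcal/mol. The last level brings in another functional beside that second basis set, and there in electronic energy in the gas phase, the change from B3LYP-D3(BJ)/def2-SVP to ωB97M-V/def2-TZVP//B3LYP-D3(BJ)/def2-SVP raises the barrier, counted from the reactant at its lowest located minimum, by 15.2 kcal/mol.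

Now the heights themselves, in the same order, behind the geometry's own level. What does each level make of the saddle point? In the calculation, on the geometries optimised at B3LYP-D3(BJ)/def2-SVP, the saddle point's and those of the minima on both sides, the barrier in electronic energy above the reactant at its lowest located minimum in the gas phase comes to 22.0 kcal/mol at B3LYP-D3(BJ)/def2-SVP, 26.0 kcal/mol at B3LYP-D3(BJ)/6-31G(d), 29.2 kcal/mol at B3LYP-D3(BJ)/def2-TZVP and 37.2 kcal/mol at ωB97M-V/def2-TZVP.

Now the other end of the step. The right side of the arrow holds two separate molecules, `CSO` and `N#CC1=CCCCC1`. What lies between the two sides at each level? The calculation has a 9.4 kcal/mol reaction energy at B3LYP-D3(BJ)/def2-SVP in the gas phase, in electronic energy, between the separate, relaxed molecules of the two sides and a 12.6 kcal/mol reaction energy at B3LYP-D3(BJ)/6-31G(d)//B3LYP-D3(BJ)/def2-SVP in the gas phase, in electronic energy, between the separate, relaxed molecules of the two sides. Beside these stand a 14.0 kcal/mol reaction energy at B3LYP-D3(BJ)/def2-TZVP//B3LYP-D3(BJ)/def2-SVP in the gas phase, in electronic energy, between the separate, relaxed molecules of the two sides and a 15.4 kcal/mol reaction energy at ωB97M-V/def2-TZVP//B3LYP-D3(BJ)/def2-SVP in the gas phase, in electronic energy, between the separate, relaxed molecules of the two sides.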